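Problem: take `C[C:6](O)=[O:8].[CH3:4][CH2:5][CH3:9]>>[CH2:4]=[CH2:5].C[C:6](O)([OH:8])[CH3:9]`, in which propane and acetic acid give ethene and a geminal diol. How high is the barrier, and how long are the four forming and breaking bonds at the transition state? The convention wanted for the answer comes next.

Bond orders (Wiberg, IAO basis) and IAO charges are ours, at B3LYP-D3(BJ)/def2-SVP on the geometries of the RGD1 data set. The saddle point and the energies are that set's own: electronic energies at B3LYP-D3/TZVP in the gas phase, each side as the set optimised it, each molecule on its own. The set assigned the saddle point to this reaction with a trained classifier, and it reports no path followed from it at a DFT level.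

Solution, reading the structures as drawn. In propane, H4 sits on C4, C4 is bonded to C5, and C5 carries the methyl carbon C9. In the acid, C6 is double-bonded to O8. In the products, C9 is attached to C6 and the former H4 to O8. So C6-C9 forms, O8-H4 forms, C9-C5 breaks and H4-C4 breaks. C5-C4 rises to a double bond, and C6-O8 drops to a single bond. The reacting atoms H4, C4, C5, C9, C6 and O8 form a ring of six atoms at the transition state.

What do the four distances look like in that ring? The optimised saddle point has lengths of 2.27 Å for C6-C9 and 1.22 Å for O8-H4 and 2.36 Å for C9-C5 and 1.35 Å for H4-C4 at the transition state.

How far have the bonds changed, and how evenly? On the average share: the four forming and breaking bonds have made 52% of their change in bond order on average. The computed bond orders give a synchronicity of 0.91 at the transition state, and the transition state is central. For the methyl carbon's two bonds: at the transition state, C9-C5 is further along than C6-C9.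

How high is the climb? The calculation finds a barrier above the separate reactants that comes to 99.6 kcal/mol. What does the step cost between the two sides? It has a 26.5 kcal/mol reaction energy. For the back reaction there is a reverse barrier above the separate products that comes to 73.1 kcal/mol.

The answer: a barrier of 99.6 kcal/mol above the separate reactants at B3LYP-D3/TZVP; C6-C9 at 2.27 Å and O8-H4 at 1.22 Å and C9-C5 at 2.36 Å and H4-C4 at 1.35 Å at the transition state.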